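`C[N+:5](C)(/C=[C-:4]/N)[CH3:8]`

A: Start with the ring in which the bonds change. It has four atoms: the methyl carbon C8, the ammonium nitrogen N5, the vinylic carbon that N5 is bonded to, and the carbanion carbon C4. The reactant is `C[N+:5](C)(/C=[C-:4]/N)[CH3:8]`.

B: So N5 carries the formal positive charge and three methyl groups, and C4 carries the formal negative charge and the amino group. What moves?

A: One methyl group. C8-N5 breaks, and C8-C4 forms. The product is `C[N:5](C)/C=[C:4](/N)[CH3:8]`, with both formal charges gone and the double bond drawn where it was.

B: Then C8 travels across the ring, from one corner to the opposite one. I have three questions. How high is the climb? Where on the path does the transition state lie? And does the migration pass through an intermediate, or is it a single event?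

A: Two conventions before any number. For the energies, the level is B3LYP-D3(BJ)/def2-SVP in the gas phase and the energies are given in electronic energy, unless something else is named; a barrier is counted from the minimum at the reactant end of the path. For the bonding, bond orders are Wiberg bond orders in the IAO basis.

B: Agreed. Take a point on the way up, and look at how C8 stands between its two partners there.

A: The calculation gives the following: 24% into the stretch of the path in which the bonds change, the electronic energy at B3LYP-D3(BJ)/def2-SVP in the gas phase stands at 30.1 kcal/mol above the minimum at the reactant end of the path; C8-C4 is 2.41 Å long (bond order 0.24), C8-N5 is 1.88 Å long (0.67).

B: Next I want the top. Where is it?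

A: According to the calculation, the transition state lies at 39% of the stretch of the path in which the bonds change. As for its character, judged by how far the bond changes have come, the transition state is central.

B: And the height there?

A: The calculation gives a 34.4 kcal/mol barrier in electronic energy above the minimum at the reactant end of the path at B3LYP-D3(BJ)/def2-SVP in the gas phase. A single-point energy on the same geometries gives a 41.6 kcal/mol barrier in electronic energy above the minimum at the reactant end of the path at ωB97M-V/def2-TZVP//B3LYP-D3(BJ)/def2-SVP in the gas phase.

B: Two methods, two values; I note both. Now my third question, on the shape of the path.

A: In the calculation, the path runs in one stage.

B: What can be said about the progress of each bond on its own?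

A: For the bond to nitrogen, C8-N5 reaches half of its change at 37% of the stretch of the path in which the bonds change. For the bond to carbon, C8-C4 reaches half of its change at 45% of that stretch.

B: I leave those as they stand. Now go beyond the top. What I want to look at is the methyl carbon on the product side: its distance to N5, its distance to C4, and what bond order remains with each.

A: There the calculation has this to offer: 75% into the stretch of the path in which the bonds change, the electronic energy at B3LYP-D3(BJ)/def2-SVP in the gas phase stands at 16.0 kcal/mol above the minimum at the reactant end of the path; C8-C4 is 2.13 Å long (bond order 0.82), C8-N5 is 2.33 Å long (0.09).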